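Question: what barrier and what transition state does the rearrangement of `[CH2:2]=[C:3](OC)[O:6][CH2:5][C:8](=[CH2:4])c1ccc(Br)cc1` into `C=C(CCC(=O)OC)c1ccc(Br)cc1` have?

The forecaster could see the two structures, the bonds that change, the level and the medium, and it could see no number of the calculation. In the reactant, C3 bears the methoxy group, is double-bonded to C2 and is single-bonded to O6. O6 is joined to C5, C5 is joined to C8, and C8 bears the bromophenyl ring and is double-bonded to C4. Counting along the chain from C2 through C3, O6, C5 and C8 to C4 gives six atoms, with C2 and C4 at its two ends. In the product, C2 and C4 are joined, C3 is the carbonyl carbon of a methyl ester, and C8 is double-bonded to C5. So C2-C4 forms and O6-C5 breaks in the same step. C3-O6 rises to a double bond and C5-C8 rises to a double bond, while C2-C3 drops to a single bond and C8-C4 drops to a single bond.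

As drawn, from left to right, this step is a Claisen-type [3,3]-sigmatropic rearrangement of an allyl vinyl or allyl aryl ether, sulfide or amine.

The forecaster reasoned that the methoxy group on C3 would stabilize positive character on that carbon during the loosening of the carbon-oxygen bond. It reasoned that the same group would make C2 electron rich. The rearrangement should therefore be noticeably easier than that of a bare allyl vinyl ether. The forecaster thought that the aryl group on C8 would interact little with the forming and breaking bonds and that the bromine would be too remote to matter. The forecaster pictured a loose and somewhat dissociative transition state. The breaking bond should be well stretched, and the forming bond should still be long. The forecaster judged that bond breaking would be roughly as advanced as bond making. It concluded that the transition state would be central.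

Now to the calculation, and to the height of the climb. What follows is electronic energy at ωB97M-V/def2-TZVP on geometries from B3LYP-D3(BJ)/def2-SVP in the gas phase wherever nothing else is named, with each barrier counted from the reactant at its lowest located minimum. Keeping the structures of the saddle point and of the minima on both sides as B3LYP-D3(BJ)/def2-SVP gave them, the barrier in electronic energy above the reactant at its lowest located minimum in the gas phase is 18.2 kcal/mol at B3LYP-D3(BJ)/def2-SVP, 18.3 kcal/mol at B3LYP/6-31G(d), 20.4 kcal/mol at PBE0-D3(BJ)/def2-SVP, 22.8 kcal/mol at ωB97X-D/def2-TZVP and 22.4 kcal/mol at ωB97M-V/def2-TZVP. The blind forecast of 24.0 kcal/mol for the barrier in electronic energy above the reactant at its lowest located minimum at ωB97M-V/def2-TZVP//B3LYP-D3(BJ)/def2-SVP in the gas phase was 1.6 kcal/mol too high, which counts as a hit. For the step as a whole, the calculation arrives at a reaction energy of -37.5 kcal/mol in electronic energy between the separate, relaxed molecules of the two sides at ωB97M-V/def2-TZVP//B3LYP-D3(BJ)/def2-SVP in the gas phase. Going from the gas phase to the SMD (solvation model based on density) continuum model of toluene at B3LYP-D3(BJ)/def2-SVP, in electronic energy, moves the barrier, counted from the reactant at its lowest located minimum, by 0.0 kcal/mol, which counts as about the same. Going from the gas phase to the SMD (solvation model based on density) continuum model of acetonitrile at B3LYP-D3(BJ)/def2-SVP, in electronic energy, moves the barrier, counted from the reactant at its lowest located minimum, by 0.3 kcal/mol, which counts as about the same.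

How does the path run, and what does its saddle point look like? The path runs in one stage. The reacting atoms form a ring of six atoms at the transition state, and this ring is a chair. The saddle point has C2-C4 measuring 2.40 Å at the transition state, against C2-C4 measuring 1.54 Å at the product end of the path. The blind forecast of 2.30 Å for C2-C4 at the transition state was 0.10 Å too short, which counts as a hit. The carbon-oxygen bond that breaks goes from O6-C5 measuring 1.44 Å at the reactant end of the path to O6-C5 measuring 1.82 Å at the transition state. The forecast of 2.05 Å for O6-C5 was 0.23 Å too long.

How far have the bonds come? The charges are IAO charges and the bond orders are of Wiberg's kind, in the IAO basis, at B3LYP-D3(BJ)/def2-SVP. The optimised saddle point shows a C2-C4 bond order of 0.28 at the transition state and an O6-C5 bond order of 0.51. The new carbonyl and the new alkene stand at a C3-O6 bond order of 1.29 and a C5-C8 bond order of 1.27. The other two changing bonds stand at a C2-C3 bond order of 1.49 and a C8-C4 bond order of 1.54. Then the charges on the atoms of the two bonds that form and break. O6 carries -0.37 e on O6 at the reactant end of the path and then -0.43 e on O6 at the transition state. C5 carries -0.05 e on C5 at the reactant end of the path and then -0.11 e on C5 at the transition state. C2 carries -0.38 e on C2 at the reactant end of the path and then -0.36 e on C2 at the transition state. C4 carries -0.27 e on C4 at the reactant end of the path and then -0.22 e on C4 at the transition state. Progress along the two main bonds comes next. C2-C4 has made 29% of its change in bond order, and O6-C5 has made 44% of its change in bond order. On average the two forming and breaking bonds stand at 36% of their change in bond order, with a synchronicity of 0.79 at the transition state. The blind forecast that the transition state would be central does not hold: this is an early transition state.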